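Question: how high is the barrier when `[CH2:4]=[CH:1][C:8](=[CH2:9])Cl` adds to `O=C1C=CC(=O)[C:5](Br)=[CH:6]1` to give `O=C1C=CC(=O)[C@]2(Br)CC(Cl)=CC[C@H]12`, and in which senses can that height be quoted?

Start with the drawn structures. In the diene the chlorine sits on the inner carbon C8, next to the methylene end C9, while the other methylene end, C4, hangs on the unsubstituted C1. In the quinone, C5 bears the bromine and C6 a hydrogen, and each of the two is joined to a carbonyl carbon. Two bonds form: C4-C6 closes and C9-C5 closes. C4-C1, C8-C9 and C6-C5 each drop to a single bond, and C1-C8 rises to a double bond. The reacting atoms form a ring of six atoms at the saddle point, in the exo shape.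

The forecaster reasoned that the two carbonyl groups and the bromine would make the quinone double bond a good acceptor. It thought the chlorine would change the diene only weakly. Against an easy approach, the forecaster argued that C5 would have to become a quaternary carbon bearing bromine and that the diene would first have to be twisted into its reactive form. For the reaction energy it expected the gain from turning two pi bonds into two sigma bonds to be partly given back through lost conjugation in the quinone and a loaded ring fusion.

A convention comes before any energy: unless something else is named, an energy here is an electronic energy at ωB97M-V/def2-TZVP on geometries from B3LYP-D3(BJ)/def2-SVP in the gas phase, and a barrier is counted from the separated molecules. The optimised saddle point stands at a barrier in electronic energy above the separated molecules at ωB97M-V/def2-TZVP//B3LYP-D3(BJ)/def2-SVP in the gas phase that comes to 18.0 kcal/mol. The blind forecast of 17.0 kcal/mol for the barrier in electronic energy above the separated molecules at ωB97M-V/def2-TZVP//B3LYP-D3(BJ)/def2-SVP in the gas phase came out 1.0 kcal/mol too low, which counts as a hit. On the energy of the product side, the blind forecast of -33.0 kcal/mol for the reaction energy in electronic energy between the separate, relaxed molecules of the two sides at ωB97M-V/def2-TZVP//B3LYP-D3(BJ)/def2-SVP in the gas phase came out 13.9 kcal/mol too high.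

Now the kinds of energy in turn. Going from electronic energy to electronic energy with zero-point energy at B3LYP-D3(BJ)/def2-SVP in the gas phase raises the barrier, counted from the separated molecules, by 1.3 kcal/mol. Next, going from electronic energy to enthalpy at B3LYP-D3(BJ)/def2-SVP in the gas phase moves the barrier, counted from the separated molecules, by 0.7 kcal/mol, which counts as about the same. With the thermal terms complete, the result is a barrier in free energy (harmonic, 1 atm) above the separated molecules at ωB97M-V/def2-TZVP//B3LYP-D3(BJ)/def2-SVP in the gas phase that comes to 33.0 kcal/mol. In the treatment of low modes after Grimme, the entropy of each vibration lies between that of a harmonic oscillator and that of a free rotor, closer to the rotor the softer the vibration, while zero-point energy and enthalpy stay harmonic. This treatment leads to a barrier in free energy (low modes after Grimme, 1 atm) above the separated molecules at ωB97M-V/def2-TZVP//B3LYP-D3(BJ)/def2-SVP in the gas phase that comes to 33.6 kcal/mol. Changing the standard state as well leaves a barrier in free energy (low modes after Grimme, 1 M) above the separated molecules at ωB97M-V/def2-TZVP//B3LYP-D3(BJ)/def2-SVP in the gas phase that comes to 31.7 kcal/mol.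

Then the level of theory: with the saddle point and the minima on both sides kept as optimised at B3LYP-D3(BJ)/def2-SVP, the barrier in electronic energy above the separated molecules in the gas phase comes to 11.6 kcal/mol at B3LYP-D3(BJ)/def2-SVP, 24.3 kcal/mol at B3LYP/6-31G(d), 16.5 kcal/mol at ωB97X-D/def2-SVP and 18.0 kcal/mol at ωB97M-V/def2-TZVP. As shifts, set against B3LYP-D3(BJ)/def2-SVP, B3LYP/6-31G(d)//B3LYP-D3(BJ)/def2-SVP raises the barrier, counted from the separated molecules, by 12.7 kcal/mol, both in electronic energy in the gas phase. Likewise, set against B3LYP-D3(BJ)/def2-SVP, ωB97X-D/def2-SVP//B3LYP-D3(BJ)/def2-SVP raises the barrier, counted from the separated molecules, by 4.9 kcal/mol, both in electronic energy in the gas phase.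

The medium comes at the end. Going from the gas phase to the SMD (solvation model based on density) continuum model of toluene at B3LYP-D3(BJ)/def2-SVP, in electronic energy, moves the barrier, counted from the separated molecules, by 0.1 kcal/mol, which counts as about the same. For the other solvent, going from the gas phase to the SMD (solvation model based on density) continuum model of acetonitrile at B3LYP-D3(BJ)/def2-SVP, in electronic energy, lowers the barrier, counted from the separated molecules, by 1.4 kcal/mol.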